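Question: which bonds change, and between which atoms, in the step `C[BH-:9](C)/[O+:4]=[CH:3]/Cc1ccccc1F>>C[B:9](C)[O:4][CH2:3]Cc1ccccc1F`, and what does each reacting atom bear on each side of the arrow?

On the left of the arrow, B9 bears two methyl groups, the hydrogen H9 and O4, and it carries a formal negative charge. O4 has two neighbours, B9 and C3, and carries a formal positive charge. These two charges stand on adjacent atoms and cancel, so the reactant as a whole is uncharged. C3 is joined to O4 by a double bond, and it also bears a hydrogen of its own and a methylene group. That methylene group links C3 to a benzene ring, and the ring has a fluorine atom on the carbon next to the one that bears the methylene group.

The step drawn here, read from left to right, is a hydride shift from boron to carbon in the Lewis adduct of a borane and a carbonyl compound.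

H9 is the atom that changes partner. In the reactant, H9 and C3 are three bonds apart, along the path through B9 and O4. The H9-C3 bond forms and the B9-H9 bond breaks, so one bond is made and one is lost. C3-O4 drops to a single bond. A single line joins B9 and O4 on both sides of the arrow. The methyl groups, the methylene group and the fluorinated ring are drawn the same on both sides. In the product, C3 bears two hydrogens, and B9 has three neighbours, the two methyl groups and O4, with no hydrogen left on it. B9 and O4 carry no formal charge in the product.

Counted from the reactant at its lowest located minimum; in this class one molecule passes through the saddle point; all at B3LYP-D3(BJ)/def2-SVP in the gas phase, the geometries and harmonic frequencies too. Vibrations keep half a quantum each even at absolute zero: the zero-point energy; its change on the way to the saddle point goes into the barrier. 10.8 kcal/mol in electronic energy, 9.9 kcal/mol with zero-point energy: a correction of -0.9 kcal/mol. Four in five of 177 counted reactions of the class show a correction from -1.2 kcal/mol to -0.7 kcal/mol, median -0.9 kcal/mol. Among these reactions a correction of -0.9 kcal/mol brought the electronic barrier to the one with zero-point energy, within a margin of 0.3 kcal/mol, in at least four cases in five. For this reaction the median correction gives 9.9 kcal/mol, the computed barrier 9.9 kcal/mol: a gap of 0.0 kcal/mol, inside the margin.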